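`C[SiH:6](C)[CH2:2][C:8](c1cc(F)cc(F)c1)=[O:1]`

Start with what is drawn on the left. Si6 carries a hydrogen atom and two methyl groups, and it sits on the methylene carbon C2. C2 is joined to the carbonyl carbon C8. C8 holds O1 and an aryl ring with two fluorine atoms. Here is the step you are going to follow: `C[SiH:6](C)[CH2:2][C:8](c1cc(F)cc(F)c1)=[O:1]>>C[SiH:6](C)[O:1][C:8](c1cc(F)cc(F)c1)=[CH2:2]`. The step drawn here, read from left to right, is a 1,3-shift of a silyl group from carbon to oxygen.

Read the two sides against each other, and you can name the bonds yourself. Si6-O1 forms and Si6-C2 breaks. C8-O1 drops to a single bond, and C2-C8 rises to a double bond.

What would you expect from the structures alone? The forecaster reasoned that silicon readily takes on a fifth ligand. It expected the lone pair on O1 to reach Si6 while the bond to C2 was still partly there. The forecaster concluded that the bond to O1 would run ahead of the cleavage of the bond to C2. The forecaster argued that the strong new silicon-oxygen bond would make the step clearly downhill. That should pull the transition state toward the reactant side. The cyclic arrangement should pull it back, and the forecaster judged that it would be central. The forecaster pictured the pentacoordinate silicon geometry as a saddle point and no minimum. It expected one continuous stage with a single transition state. The forecaster guessed a value for the barrier from rearrangements of this kind at silicon.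

Now you can walk the path in the calculation. Unless something else is named, an energy here is an electronic energy at B3LYP-D3(BJ)/def2-SVP in the gas phase, and a barrier is counted from the minimum at the reactant end of the path. Bond orders are Wiberg bond orders in the IAO basis. Keep your eye on Si6, with its two contacts to O1 and C2. 27% into the stretch of the path in which the bonds change, the electronic energy at B3LYP-D3(BJ)/def2-SVP in the gas phase stands at 17.7 kcal/mol above the minimum at the reactant end of the path; Si6-O1 is 2.31 Å long (bond order 0.13), Si6-C2 is 1.97 Å long (0.76).

Where does the transition state lie? The transition state lies at 62% of the stretch of the path in which the bonds change. The blind forecast that the transition state would be central holds: the two forming and breaking bonds have made 55% of their change in bond order at the transition state, on average: by that measure (under 40% early, over 60% late) it is central; where it lies on the way, in per cent of the stretch, is another measure.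

How high is that saddle point? The calculation gives a barrier of 28.0 kcal/mol in electronic energy above the minimum at the reactant end of the path at ωB97M-V/def2-TZVP//B3LYP-D3(BJ)/def2-SVP in the gas phase. Beside it stands a barrier of 31.5 kcal/mol in electronic energy above the minimum at the reactant end of the path at B3LYP-D3(BJ)/def2-SVP in the gas phase. The blind forecast of 30.0 kcal/mol for the barrier in electronic energy above the minimum at the reactant end of the path at B3LYP-D3(BJ)/def2-SVP in the gas phase lies 1.5 kcal/mol under the calculated value and counts as a hit.

Do the two bonds at silicon change together or one after the other? At the transition state, Si6-C2 and Si6-O1 are about equally far along. Si6-O1 is half changed at 58% of the stretch of the path in which the bonds change; Si6-C2 is half changed at 59% of that stretch. The blind forecast that Si6-O1 would change before Si6-C2 along the path stays open: the calculation does not settle it.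

And the path as a whole? The forecast that the path would run in one stage holds: the path has a single stage.

Return once more to Si6-O1 and Si6-C2 now. 74% into the stretch of the path in which the bonds change, the electronic energy at B3LYP-D3(BJ)/def2-SVP in the gas phase stands at 28.4 kcal/mol above the minimum at the reactant end of the path; Si6-O1 is 1.89 Å long (bond order 0.55), Si6-C2 is 2.41 Å long (0.21). At 74% of that stretch the path is not yet at its end: the energy there lies 36.4 kcal/mol above the minimum at the product end of the path. The calculation finds a reaction energy in electronic energy between the minima at the two ends of the path at B3LYP-D3(BJ)/def2-SVP in the gas phase that comes to -8.0 kcal/mol.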